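Take the reaction as drawn, `Cl[C:3]#[N+:5][O-:6].C/[CH:4]=[N:7]/C>>C[C@@H:4]1[O:6][N:5]=[C:3](Cl)[N:7]1C`, and read off with me which groups sit on the reacting atoms. The step drawn here, read from left to right, is a 1,3-dipolar cycloaddition of a nitrile oxide to an imine. What do you find on the nitrile oxide, `[O-:6][N+:5]#[C:3]Cl`? C3 bears a chlorine atom, and a triple bond joins it to N5. N5 carries a formal positive charge and is bonded to O6, which carries a formal negative charge. You are looking at a chain of three atoms, C3, N5 and O6, with chlorine as its one substituent. And the imine, `C/[CH:4]=[N:7]/C`? Its double bond joins C4 to N7. C4 bears a methyl group and a hydrogen atom, and N7 bears a methyl group. Neither reactant contains a ring.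

Which atoms meet? The two ends of the chain meet the two ends of the double bond. C3-N7 forms, a new bond from the carbon of the nitrile oxide to the nitrogen of the imine. O6-C4 forms, a new bond from the oxygen of the nitrile oxide to the carbon of the imine. Note the direction as drawn: you find oxygen bonded to the carbon that carries a methyl group and a hydrogen atom, and C3 bonded to the nitrogen that carries the other methyl group. What happens to the bonds already there? C3-N5 drops from the triple bond to a double bond, and N7-C4 drops to a single bond.

What is new in the product, `C[C@@H:4]1[O:6][N:5]=[C:3](Cl)[N:7]1C`? A ring of five atoms, with no formal charges left on N5 and O6. In it C3 bears the chlorine, and C4 is a stereocentre with its methyl group, its hydrogen, O6 and N7 around it.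

In this class two molecules meet at the saddle point; level, geometries and harmonic frequencies: B3LYP-D3(BJ)/def2-SVP; ideal gases, 298.15 K, 1 atm each; barriers count from the separated molecules. A Gibbs free energy of activation adds to the electronic barrier the changes in zero-point energy, thermal enthalpy and, times minus the temperature, entropy. In electronic energy 2.9 kcal/mol, in free energy 16.4 kcal/mol: this reaction's correction comes to +13.5 kcal/mol. By itself the entropy term is +13.5 kcal/mol: two molecules that moved freely are one unit at the saddle point, and that motion is now vibration. 57 reactions of the class are counted: their median correction is +13.4 kcal/mol, and four of five run from +11.7 kcal/mol to +14.5 kcal/mol; here it lies inside that range. Among these reactions a correction of +13.4 kcal/mol brought the electronic barrier to the one in free energy, within a margin of 1.7 kcal/mol, in at least four cases in five. For this reaction the sum is 16.3 kcal/mol, the computed barrier 16.4 kcal/mol: a gap of 0.1 kcal/mol, inside the margin.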